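`[H]/[N:5]=[C:3](N)/[C:2](C)=[C:6](/C)N`

Which bonds have to be made and broken among N5, C3, C2 and C6 in `[H]/[N:5]=[C:3](N)/[C:2](C)=[C:6](/C)N>>C[C:2]1=[C:3](N)[NH:5][C:6]1(C)N`? Steps of two public data sets, computed anew, with the same pattern of forming, breaking and order-changing bonds between the same elements make up its class.

One bond forms: C6-N5. None breaks. The other three bonds change their order: C2-C6 drops to a single bond, C3-N5 drops to a single bond, and C3-C2 rises to a double bond.

How are these four atoms arranged in the reactant? They make an open chain with N5 and C6 at its ends and C3 and C2 in its middle. One double bond joins N5 to C3 and a second joins C2 to C6, and a single bond links C3 to C2.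

What sits at each of them? N5 bears one hydrogen. C3 bears an amino group. C2 bears a methyl group. C6 bears a methyl group and an amino group, so the end of the chain that receives the nitrogen carries two substituents.

Do any of these substituents or hydrogens change places? Both methyl groups and both amino groups stay on the atoms that bear them on each side of the arrow, and N5 has one hydrogen on each side as well. Reactant and product are neutral as drawn and are isomers.

What is new in the product? C6-N5 closes a four-membered ring of three carbons and one nitrogen. Its one double bond lies between C2 and C3, which still bear the methyl group and the amino group. The ring nitrogen N5 bears its hydrogen. C6 now has four single bonds: to C2, to N5, to its methyl group and to its amino group.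

Both barriers are electronic energies in the gas phase, counted from the minimum at the reactant end of the path, on geometries from B3LYP-D3(BJ)/def2-SVP. Between M06-2X/def2-TZVP and ωB97M-V/def2-TZVP this step's barrier moves by -2.3 kcal/mol: from 49.5 kcal/mol to 47.2 kcal/mol. That move has a median of -1.6 kcal/mol in its class (261 steps computed alike) and runs from -2.2 kcal/mol to -1.2 kcal/mol in eight of ten: this step lies under the lower end of that span. Add the class's median to a barrier at M06-2X/def2-TZVP: in eight of ten or more of these steps the sum lay within 0.6 kcal/mol of the barrier at ωB97M-V/def2-TZVP; on a next step of the class allow for as much. This step's own sum, 47.9 kcal/mol, misses its barrier at ωB97M-V/def2-TZVP by 0.7 kcal/mol: more than the allowance; taken as it is, the barrier at M06-2X/def2-TZVP misses that at ωB97M-V/def2-TZVP by 2.3 kcal/mol; this step is one of the 261 steps counted.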